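Which groups sit on the reacting atoms of this molecule, and which bonds change when it closes?

Let us read it from the drawing: `COC(=O)[C:6]([C:4](C(F)(F)F)=[CH2:2])=[N+:1]=[N-:9]>>COC(=O)[C:6]1=[C:4](C(F)(F)F)[CH2:2][N:9]=[N:1]1`. As drawn, from left to right, this step is a 1,5-electrocyclisation of a vinyldiazo compound to a 3H-pyrazole.

In the reactant, C6 carries the ester group and is bonded to C4 and to the diazo nitrogen N1. N1 holds the positive formal charge, and the terminal nitrogen N9 holds the negative one. C4 carries the trifluoromethyl group and is double-bonded to C2, a methylene end with two hydrogens and no other substituent. The reacting chain runs C2, C4, C6, N1, N9, with C2 and N9 as its two ends. C2-N9 forms between those ends. C2-C4 and C6-N1 drop to single bonds, and C4-C6 rises to a double bond. The product has a ring of five atoms. Within it, C2 stands between C4 and N9. The product carries no formal charges.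

Nothing was optimised in a solvent model: the gas-phase geometries are kept, and the energy in such a model is computed on them as they are; one level serves throughout, B3LYP-D3(BJ)/def2-SVP, and the energies are electronic; the zero of every barrier is the reactant at its lowest located minimum. In a conductor-like polarizable continuum model of acetonitrile this step's barrier is 32.1 kcal/mol; in the SMD (solvation model based on density) continuum model of acetonitrile it is 31.4 kcal/mol, a shift of -0.7 kcal/mol with the change of model. Among the steps counted for the class, 99 in all, the shifts centre on a median of -0.6 kcal/mol, with eight of ten inside -0.7 kcal/mol to -0.3 kcal/mol; this step, itself counted, lies at the lower edge of that span. Should a further step of the class come up, its barrier in the conductor-like model of acetonitrile less 0.6 kcal/mol stands for the one in the SMD model of acetonitrile, the margin being 0.3 kcal/mol, the farthest that the span runs from its median; that margin is on the change of model alone. Worked through for this step, 32.1 kcal/mol less 0.6 kcal/mol equals 31.5 kcal/mol, and the calculation in the SMD model of acetonitrile has 31.4 kcal/mol, and that leaves 0.1 kcal/mol, inside the margin; without the 0.6 kcal/mol of the rule the gap is 0.7 kcal/mol.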